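`C=C[CH2:1][N:8](O)[N:5]=O`

Two bonds carry this step: C1-N8 breaks and C1-N5 forms. In the reactant `C=C[CH2:1][N:8](O)[N:5]=O` the allylic methylene carbon C1 is attached to N8, the nitrogen that bears the hydroxyl group, and N8 is in turn bonded to N5, the nitrogen of the nitroso group. In the product `[H]/[O+]=[N:8]\[N:5]([O-])[CH2:1]C=C` the same carbon sits on N5. The allyl group has thus passed from one nitrogen to its neighbour, while the link between the two nitrogens persists. As drawn, the product carries a formal negative charge on the oxygen attached to N5 and a formal positive charge on the protonated oxygen attached to N8; the reactant is drawn with no formal charges. The whole change reads `C=C[CH2:1][N:8](O)[N:5]=O>>[H]/[O+]=[N:8]\[N:5]([O-])[CH2:1]C=C`.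

The saddle point and the minima on both sides of it were optimised once, and every further level enters as a single point on those structures. What remains open is a matter of numbers. How high is the barrier for moving C1 between adjacent nitrogens? By how much does that number depend on the level at which it is evaluated? For what comes next, the level is B3LYP-D3(BJ)/def2-SVP in the gas phase and the energies are given in electronic energy, unless something else is named; a barrier is counted from the minimum at the reactant end of the path.

The shifts are taken up ahead of the absolute values, beginning with the level that shares the basis set of the geometry optimisation. Here, set against B3LYP-D3(BJ)/def2-SVP, B3LYP/def2-SVP//B3LYP-D3(BJ)/def2-SVP moves the barrier, counted from the minimum at the reactant end of the path, by 0.6 kcal/mol, which counts as about the same, both in electronic energy in the gas phase. Two levels with another basis set come next. For one of them, set against B3LYP-D3(BJ)/def2-SVP, M06-2X/def2-TZVP//B3LYP-D3(BJ)/def2-SVP raises the barrier, counted from the minimum at the reactant end of the path, by 4.3 kcal/mol, both in electronic energy in the gas phase. For the other, set against B3LYP-D3(BJ)/def2-SVP, ωB97M-V/def2-TZVP//B3LYP-D3(BJ)/def2-SVP raises the barrier, counted from the minimum at the reactant end of the path, by 3.2 kcal/mol, both in electronic energy in the gas phase.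

With the shifts stated, the barriers themselves can be set side by side in the same order of levels: keeping the structures of the saddle point and of the minima on both sides as B3LYP-D3(BJ)/def2-SVP gave them, the barrier in electronic energy above the minimum at the reactant end of the path in the gas phase is 45.9 kcal/mol at B3LYP-D3(BJ)/def2-SVP, 46.5 kcal/mol at B3LYP/def2-SVP, 50.1 kcal/mol at M06-2X/def2-TZVP and 49.0 kcal/mol at ωB97M-V/def2-TZVP.

The energy difference between the two minima is a separate question: where does the product lie against the reactant? The optimisation level yields a reaction energy in electronic energy between the minima at the two ends of the path at B3LYP-D3(BJ)/def2-SVP in the gas phase that comes to -1.6 kcal/mol. The single point with the same basis set gives a reaction energy in electronic energy between the minima at the two ends of the path at B3LYP/def2-SVP//B3LYP-D3(BJ)/def2-SVP in the gas phase that comes to -1.7 kcal/mol. Of the two remaining levels, one returns a reaction energy in electronic energy between the minima at the two ends of the path at M06-2X/def2-TZVP//B3LYP-D3(BJ)/def2-SVP in the gas phase that comes to -1.9 kcal/mol. The other returns a reaction energy in electronic energy between the minima at the two ends of the path at ωB97M-V/def2-TZVP//B3LYP-D3(BJ)/def2-SVP in the gas phase that comes to -1.7 kcal/mol.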